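We start with the reactant side as drawn, and we write the whole step out: `CC(C)(C[CH2:8]O)[C:6](=O)[OH:5]>>CC1(C)C[CH:8](O)[C:6]1=O.[OH2:5]`. On the left stands one open chain: a quaternary carbon with two methyl groups, a carboxylic acid group on one arm and a two-carbon arm ending in a primary alcohol. On the right stand a four-membered ring ketone and water. C8-C6 forms, O5-H8 forms, C8-H8 breaks and C6-O5 breaks. For the water and the ring ketone, at the product end of the path the product molecules lie side by side in one complex.

Reactant end of the path, transition state, product end: in that order, the named atoms' IAO charges, at B3LYP-D3(BJ)/def2-SVP, in e: C8 -0.02, -0.10, 0.03; H8 0.10, 0.29, 0.33; O5 -0.47, -0.62, -0.71; C6 0.51, 0.42, 0.37. O5 is the hydroxyl oxygen of the acid group, bonded to the carbonyl carbon C6 on the left and found in the water on the right; among the named atoms O5 has become more negative by 0.15 e on the way to the transition state, more than any other. H8 is a hydrogen on the carbon that carries the alcohol oxygen, and it too ends up in the water; the largest shift toward positive charge among the named atoms on the way to the transition state is H8's: 0.19 e. By the transition state the larger part of the shift in charge on the named atoms has taken place.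

Bond by bond, the Wiberg order (IAO basis, at B3LYP-D3(BJ)/def2-SVP) at the reactant end of the path, the transition state, the product end: C8-C6 0.00, 0.32, 0.93; O5-H8 0.00, 0.43, 0.82; C8-H8 0.94, 0.31, 0.00; C6-O5 1.09, 0.43, 0.01. C8-H8 is the bond from the alcohol-bearing carbon to its hydrogen, and C8-C6 is the bond that closes the ring onto the carbonyl carbon; among the bonds that form or break the one furthest along at the transition state is C8-H8, which breaks, at 67% of its change in bond order; the one least far along is C8-C6, which forms, at 34%. Added up over the changing bonds that end at one atom, the Wiberg orders at the reactant end of the path, at the transition state and at the product end come to: O5 (O5-H8 and C6-O5): 1.09, 0.86, 0.83, at the transition state neither lowest nor highest by as much as 0.10; H8 (O5-H8 and C8-H8): 0.94, 0.74, 0.82, at the transition state neither lowest nor highest by as much as 0.10. At the saddle point the reacting atoms C8, H8, O5 and C6 form a ring of four atoms, and for the passage through it we have a barrier of 90.1 kcal/mol in electronic energy above the minimum at the reactant end of the path at ωB97M-V/def2-TZVP//B3LYP-D3(BJ)/def2-SVP in the gas phase.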